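The bonds to be made and broken are read between the labelled atoms of `CC(C)Oc1ccc[c:9](-[c:1]2[n:7][o:3][c:4](=O)[o:2]2)c1>>CC(C)Oc1ccc[c:9]([N:7]=[C:1]=[O:2])c1.O=[C:4]=[O:3]`.

The step drawn here, read from left to right, is a loss of carbon dioxide from a dioxazolone to an isocyanate (the Lossen type).

What sits at the reacting atoms? The reactant is a benzene ring with two substituents. Ring carbon C9 carries the five-membered dioxazolone ring, attached at C1. An isopropoxy group stands on the benzene carbon meta to C9, away from the labelled atoms. The five ring atoms run C1, N7, O3, C4, O2 and back to C1. C1 bears the aryl carbon C9 as its one substituent outside the five-membered ring. C4 bears a carbonyl oxygen that has no label. N7, O3 and O2 bear nothing outside that ring.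

Which bond is new? One bond forms, C9-N7, and it joins the aryl carbon to the nitrogen of the five-membered ring.

Which bonds are lost? Three bonds break. C9-C1 breaks, and this takes the aryl carbon off C1. N7-O3 breaks, and C4-O2 breaks as well; these are two bonds of the five-membered ring, so the ring opens into two fragments. One fragment holds C1, N7 and O2. The other holds C4, O3 and the unlabelled oxygen.

What does each fragment become? C1-O2 rises to a double bond, and O3-C4 rises to a double bond. In `CC(C)Oc1ccc[c:9]([N:7]=[C:1]=[O:2])c1` the benzene ring now bears N7 at C9, and C1 has two neighbours, N7 and O2. C4 leaves with its two oxygens as `O=C=O`.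

Both barriers are electronic energies in the gas phase, counted from the reactant at its lowest located minimum, on geometries from B3LYP-D3(BJ)/def2-SVP.

This step's barrier is 49.8 kcal/mol at M06-2X/def2-TZVP and 45.1 kcal/mol at ωB97M-V/def2-TZVP: it moves by -4.7 kcal/mol. For that change the class's median is -4.2 kcal/mol over 132 steps computed alike; eight of ten lie between -4.8 kcal/mol and -3.6 kcal/mol; this step lies inside that span. Add the class's median to a barrier at M06-2X/def2-TZVP: in eight of ten or more of these steps the sum lay within 0.6 kcal/mol of the barrier at ωB97M-V/def2-TZVP; on a next step of the class allow for as much. Tried on this step: 45.6 kcal/mol expected, 45.1 kcal/mol found at ωB97M-V/def2-TZVP: off by 0.5 kcal/mol, inside the allowance.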